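`Br[C:4]#[N+:3][O-:7].O=C1C=C(Cl)C(=O)[CH:9]=[CH:6]1`

Student: When the bromo nitrile oxide meets the chloroquinone, how do I follow the ring closure from start to finish?

Begin with the bonds. C4-C6 forms and O7-C9 forms; these are the only two new bonds of the step, and no bond is broken outright. The rest is a matter of bond order. C4-N3 is drawn triple in the reactant and double in the product. C6-C9 drops to a single bond.

Now the structures. The three-atom partner is `Br[C:4]#[N+:3][O-:7]`: bromine sits on C4, C4 is joined to N3, and N3 carries the formal positive charge beside the negative O7. The other partner is `O=C1C=C(Cl)C(=O)[CH:9]=[CH:6]1`, a six-membered ring with two carbonyl groups and two carbon-carbon double bonds. One of these double bonds bears chlorine. The other one, C6-C9, bears only hydrogens, and it is the one that reacts. Each of its carbons stands next to a carbonyl carbon; the carbonyl next to C9 is also the neighbour of the chlorine-bearing carbon. In the product `O=C1C=C(Cl)C(=O)[C@@H:9]2[O:7][N:3]=[C:4](Br)[C@H:6]12` the atoms C4, N3, O7, C9 and C6 make up a new five-membered ring, fused to the six-membered ring along C6-C9, with bromine still on C4. At the transition state the reacting atoms likewise form a ring of five atoms.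

Three questions are open. How high is the climb? Where along the bond changes does the top lie? How far apart are the two pairs of atoms there, and what remains to be done near the product end?

Two conventions are needed for that. For the energies, barriers are counted from the complex of the two partners; unless something else is named they are given in electronic energy, in the gas phase, at B3LYP-D3(BJ)/def2-SVP. For the bonding, the charges are IAO charges and the bond orders are of Wiberg's kind, in the IAO basis.

Does the path pause anywhere between the two ends? In the calculation, the path has a single stage.

Walk along it to the top and look at the two gaps, carbon to carbon and oxygen to carbon: at 34% of the stretch of the path in which the bonds change the electronic energy at B3LYP-D3(BJ)/def2-SVP in the gas phase is 10.3 kcal/mol above the complex of the two partners, with C4-C6 at 2.21 Å (bond order 0.28), O7-C9 at 2.31 Å (0.21). On the place of the saddle point, the transition state lies at 34% of the stretch of the path in which the bonds change. As for its character, judged by how far the bond changes have come, the transition state is early. For the climb the optimised structures give a barrier in electronic energy above the complex of the two partners at B3LYP-D3(BJ)/def2-SVP in the gas phase that comes to 10.3 kcal/mol. A single-point energy on the same geometries yields a barrier in electronic energy above the complex of the two partners at ωB97M-V/def2-TZVP//B3LYP-D3(BJ)/def2-SVP in the gas phase that comes to 13.3 kcal/mol.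

Past the top, keep watching the same two distances and their bond orders, one bond at a time. For the carbon-carbon bond, C4-C6 is half changed at 48% of the stretch of the path in which the bonds change. For the oxygen-carbon bond, O7-C9 is half changed at 59% of that stretch.

What is left to look at is the product end of the path, with the same two contacts of the five-membered ring. How does the molecule stand there, and where is the energy? The computed path shows that at 98% of the stretch of the path in which the bonds change the electronic energy at B3LYP-D3(BJ)/def2-SVP in the gas phase is 25.9 kcal/mol below the complex of the two partners, with C4-C6 at 1.56 Å (bond order 0.94), O7-C9 at 1.61 Å (0.82).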